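What sits on or next to the reacting atoms in `Br[c:4]1[cH:6][cH:9]o[cH:2]1.FC[CH:7]=[O:8]>>FC[C@H:7]1[C@@H:9]2O[C@@H:2]([C:4](Br)=[CH:6]2)[O:8]1`? A bromine sits on C4, which is bonded to the reacting carbon C2. C2 and C9 each carry a hydrogen and share the ring oxygen. A fluoromethyl group sits on C7, the carbonyl carbon, and O8 is its oxygen. Two bonds form, C9-C7 and C2-O8, while C6-C4 rises to a double bond and C7-O8 drops to a single bond. As drawn, from left to right, this step is a hetero-Diels-Alder reaction of a diene with a heterodienophile.

What could be said before any calculation? The forecaster reasoned that the fluoromethyl group would make the aldehyde a better dienophile. It thought the bromine would slightly dampen the diene. The forecaster argued that the furan ring would pay a large price in lost stabilization. It judged the carbonyl pi bond to be strong against the new sigma bonds. The forecaster expected some stabilization back from the two oxygens on C2. The forecaster concluded that the reaction energy would lie slightly below zero. It guessed a value for the barrier too.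

How high is the climb, and on what terms? The setting, unless another is named: electronic energy, ωB97M-V/def2-TZVP//B3LYP-D3(BJ)/def2-SVP, the gas phase, with a barrier measured from the separated molecules. The calculation returns a barrier that comes to 21.2 kcal/mol above the separated molecules, in electronic energy at ωB97M-V/def2-TZVP//B3LYP-D3(BJ)/def2-SVP in the gas phase. The blind forecast of 30.0 kcal/mol for the barrier in electronic energy above the separated molecules at ωB97M-V/def2-TZVP//B3LYP-D3(BJ)/def2-SVP in the gas phase proved 8.8 kcal/mol too high.

Is the bare electronic figure enough? Vibration enters as a barrier that comes to 23.5 kcal/mol above the separated molecules, in electronic energy with zero-point energy at ωB97M-V/def2-TZVP//B3LYP-D3(BJ)/def2-SVP in the gas phase. The next kind of energy yields a barrier that comes to 22.4 kcal/mol above the separated molecules, in enthalpy at ωB97M-V/def2-TZVP//B3LYP-D3(BJ)/def2-SVP in the gas phase. Free energy then brings a barrier that comes to 36.9 kcal/mol above the separated molecules, in free energy (harmonic, 1 atm) at ωB97M-V/def2-TZVP//B3LYP-D3(BJ)/def2-SVP in the gas phase. What of the low modes? Their treatment gives a barrier that comes to 37.1 kcal/mol above the separated molecules, in free energy (low modes after Grimme, 1 atm) at ωB97M-V/def2-TZVP//B3LYP-D3(BJ)/def2-SVP in the gas phase. The standard state of a free energy names the reference at which each species is counted, and for dissolved species that reference is a molar concentration. Moved to that reference, the harmonic treatment brings a barrier that comes to 35.0 kcal/mol above the separated molecules, in free energy (harmonic, 1 M) at ωB97M-V/def2-TZVP//B3LYP-D3(BJ)/def2-SVP in the gas phase. The low-mode treatment there comes to a barrier that comes to 35.2 kcal/mol above the separated molecules, in free energy (low modes after Grimme, 1 M) at ωB97M-V/def2-TZVP//B3LYP-D3(BJ)/def2-SVP in the gas phase.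

Is the figure tied to one method? With the saddle point and the minima on both sides kept as optimised at B3LYP-D3(BJ)/def2-SVP, the barrier in electronic energy above the separated molecules in the gas phase comes to 19.0 kcal/mol at B3LYP-D3(BJ)/def2-SVP, 17.5 kcal/mol at B3LYP-D3(BJ)/6-31G(d), 22.8 kcal/mol at B3LYP-D3(BJ)/def2-TZVP, 18.1 kcal/mol at M06-2X/6-31G(d) and 21.2 kcal/mol at ωB97M-V/def2-TZVP. How far does each move from the level of the geometries? Start with the same functional: with B3LYP-D3(BJ)/def2-SVP as the reference, B3LYP-D3(BJ)/6-31G(d)//B3LYP-D3(BJ)/def2-SVP gives a barrier, counted from the separated molecules, that is 1.5 kcal/mol lower, in electronic energy in the gas phase. Then the same functional again: with B3LYP-D3(BJ)/def2-SVP as the reference, B3LYP-D3(BJ)/def2-TZVP//B3LYP-D3(BJ)/def2-SVP gives a barrier, counted from the separated molecules, that is 3.8 kcal/mol higher, in electronic energy in the gas phase. Then a change of functional: with B3LYP-D3(BJ)/def2-SVP as the reference, M06-2X/6-31G(d)//B3LYP-D3(BJ)/def2-SVP moves the barrier, counted from the separated molecules, by no more than 0.9 kcal/mol, in electronic energy in the gas phase: the two values count as about the same.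

Where does the step lead? It comes out with a reaction energy of -2.6 kcal/mol between the separate, relaxed molecules of the two sides, in electronic energy at ωB97M-V/def2-TZVP//B3LYP-D3(BJ)/def2-SVP in the gas phase. The blind forecast of -3.0 kcal/mol for the reaction energy in electronic energy between the separate, relaxed molecules of the two sides at ωB97M-V/def2-TZVP//B3LYP-D3(BJ)/def2-SVP in the gas phase proved 0.4 kcal/mol too low, which counts as a hit. The path's own ends give a reaction energy of 2.1 kcal/mol between the minima at the two ends of the path, in electronic energy at ωB97M-V/def2-TZVP//B3LYP-D3(BJ)/def2-SVP in the gas phase. A second figure is a reaction energy of 7.6 kcal/mol between the minima at the two ends of the path, in electronic energy at B3LYP-D3(BJ)/def2-SVP in the gas phase.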